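`CC(C)(C)[S@:9](=O)[O:1][CH2:8][CH:5]=[C:2](C)C`

Which bonds change in the step drawn here, and what barrier does the calculation give it? A tert-butyl group sits on S9 and two methyl groups sit on C2 in the reaction as drawn: `CC(C)(C)[S@:9](=O)[O:1][CH2:8][CH:5]=[C:2](C)C>>CC(C)(C)[S@@:9](=O)([C:2](C)(C)[CH:5]=[CH2:8])=[O:1]`. As drawn, from left to right, this step is a [2,3] rearrangement of an allyl sulfinate to an allyl sulfone. In the reactant, S9 also bears an unlabelled doubly bonded oxygen and a singly bonded O1, and O1 is joined to the methylene carbon C8. C8 is bonded to C5, which carries one hydrogen and is joined by a double bond to C2. In the step, C2-S9 forms and C8-O1 breaks. C5-C8 rises to a double bond, C2-C5 drops to a single bond, and O1-S9 rises to a double bond. The product has S9 with two doubly bonded oxygens, the tert-butyl group and C2, while C2 carries its two methyl groups and a vinyl group made up of C5 and C8. At the saddle point the reacting atoms form a ring of five atoms. The level is B3LYP-D3(BJ)/def2-SVP throughout, and the kind of energy is electronic; every barrier is taken from the reactant at its lowest located minimum; every structure stays as optimised in the gas phase; a solvent model changes the energy alone. This step's barrier stands at 31.2 kcal/mol in the gas phase and at 29.1 kcal/mol in a conductor-like polarizable continuum model of toluene: a change of -2.1 kcal/mol. Looking at all 96 counted steps of this class, the median of the shifts is -1.7 kcal/mol, and -2.4 kcal/mol to -1.4 kcal/mol is the span of eight in ten; this step belongs to those counted and lies within that span. If a further step of this class is in question, to get the barrier in the conductor-like model of toluene, take 1.7 kcal/mol off the one in the gas phase; the margin that goes with the estimate is 0.7 kcal/mol, the farthest that the span runs from its median; the margin tells how well the one medium's barrier can stand in for the other's, nothing on the continuum model's accuracy. With this step's own numbers the rule reads 31.2 kcal/mol less 1.7 kcal/mol, or 29.5 kcal/mol, beside 29.1 kcal/mol computed in the conductor-like model of toluene, a distance of 0.4 kcal/mol, inside the margin; with nothing taken off the gap would be 2.1 kcal/mol.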